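`CN(C)C(=O)c1cc[n:5][c:1]([N:6]=[N+:2]=[N-:9])c1`

In the reactant a six-membered pyridine ring carries an azide group on C1, directly beside the ring nitrogen N5, and the step is drawn as `CN(C)C(=O)c1cc[n:5][c:1]([N:6]=[N+:2]=[N-:9])c1>>CN(C)C(=O)c1cc[n:5]2[c:1](c1)[n:6][n:2][n:9]2`.

As drawn, from left to right, this step is an azide-tetrazole ring closure.

N5 bears no substituent and has two ring neighbours, C1 and a ring carbon with one hydrogen. On its other side C1 is bonded to a further ring carbon with one hydrogen, and the next carbon along carries the dimethylamide group, two ring bonds from C1. The azide chain runs from C1 through N6 and N2 to the terminal atom N9, with a formal positive charge on N2 and a formal negative charge on N9. In the azide, C1-N6 is drawn as a single bond and N2-N9 as a double bond. The one new bond is N5-N9, joining the ring nitrogen to the end of the chain. It closes a five-membered ring of C1, N6, N2, N9 and N5, which shares C1 and N5 with the six-membered ring. N5 now bears three ring bonds, N9 is bonded to N2 and N5, and the product carries no formal charges.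

Both barriers are electronic energies in the gas phase, counted from the reactant at its lowest located minimum, on geometries from B3LYP-D3(BJ)/def2-SVP. This step's barrier reads 23.5 kcal/mol at M06-2X/def2-TZVP and 20.0 kcal/mol at ωB97M-V/def2-TZVP, a move by -3.5 kcal/mol. Over 430 steps of the class, computed alike, that change has a median of -3.4 kcal/mol; its middle eight tenths run from -3.6 kcal/mol to -2.9 kcal/mol: this step lies inside that span. Take what M06-2X/def2-TZVP gives for the barrier of a next step computed alike, add the class's median, and the result estimates the ωB97M-V/def2-TZVP barrier within an allowance of 0.5 kcal/mol: the sum lay that near in eight of ten or more of the steps counted. Left as they are, this step's two barriers are 3.5 kcal/mol apart; adding the median gives 20.1 kcal/mol and leaves 0.1 kcal/mol: within the allowance. The 430 steps counted include this step.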